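The forecaster's first thought on seeing `Fc1cccc([N:9]=[N+:6]=[N-:1])c1.O=C(C(F)(F)F)[CH:5]=[CH2:8]>>O=C(C(F)(F)F)[C@H:5]1[N:9](c2cccc(F)c2)[N:6]=[N:1][CH2:8]1`: the trifluoromethyl ketone should drain density from the alkene, and from its terminal carbon C8 above all. The step drawn here, read from left to right, is a 1,3-dipolar cycloaddition of an azide to an alkene. Partner A is `[N-:1]=[N+:6]=[N:9]c1cccc(F)c1`, which bears N1, N6 and N9, and partner B is `[CH2:8]=[CH:5]C(=O)C(F)(F)F`, which bears C5 and C8.

Read off the drawing: N9 is the nitrogen on the aryl ring, N6 the middle one and N1 the terminal one. C5 carries the carbonyl group, the carbonyl carbon carries the trifluoromethyl group, and C8 is the methylene end of the double bond. Two bonds form, N9-C5 and N1-C8, and a five-membered ring closes. C5-C8 and N9-N6 each drop to a single bond.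

Next, the forecaster reasoned that C8 would be the electrophilic end of the alkene. It mistook the terminal nitrogen N1 for the most nucleophilic site of the azide, which is in fact the substituted nitrogen N9. It pictured the main orbital interaction as the azide giving electrons into the low empty orbital of the alkene partner, with N1 reaching toward C8. The forecaster expected the activated alkene to make the two bonds very uneven at the transition state. N1-C8 should be the shorter bond there, and N9-C5 should lag at a clearly greater distance.

The forecaster judged that the strong activation should help the barrier. It argued that the terminal nitrogen of the azide would have to bend out of linearity, which should cost energy. It assumed that the fluorine on the aryl ring would raise the barrier slightly. From these the forecaster inferred a figure for the barrier above the complex of the two partners. The forecaster concluded that the transition state would be early, since one bond should be only modestly formed and the other hardly begun.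

Now the geometry. The path taken here is the s-trans one, with the oxygen of the carbonyl group on the side of its bond to C5 away from the double bond C5-C8. The saddle point carries a single imaginary frequency of 414i cm-1, and along the path the bonds change in one stage. At that saddle point the optimised structure has an N1-C8 distance of 1.95 Å at the transition state. The forecast of 2.05 Å for N1-C8 proved 0.10 Å too long, which counts as a hit. The other forming bond stands at an N9-C5 distance of 2.21 Å. The forecast of 2.50 Å for N9-C5 proved 0.29 Å too long. In the finished ring the calculation has an N1-C8 distance of 1.48 Å at the product end of the path and an N9-C5 distance of 1.46 Å.

How far have the bonds come? A note on the terms first: charges are IAO charges and bond orders are Wiberg bond orders in the IAO basis, at B3LYP-D3(BJ)/def2-SVP. The two forming bonds show an N1-C8 bond order of 0.48 at the transition state and an N9-C5 bond order of 0.29. N1-C8 has covered 48% of the way to its product bond order, and N9-C5 has covered 30% of the way to its product bond order. The two forming bonds have made 39% of their change in bond order on average. The balance between them comes to a synchronicity of 0.77 at the transition state. Among the bonds present from the start, the structure has a C5-C8 bond order of 1.43 at the transition state, an N9-N6 bond order of 1.41 and an N1-N6 bond order of 2.04. Where does that place the transition state on the path? The blind forecast that the transition state would be early holds: the transition state is early.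

Orbitals next: the gap from the HOMO of partner B to the LUMO of partner A at B3LYP-D3(BJ)/def2-SVP, 6.6 eV, is larger than the gap from the HOMO of partner A to the LUMO of partner B at B3LYP-D3(BJ)/def2-SVP, 4.0 eV.

Then the energies, with the convention written down once: the level is ωB97M-V/def2-TZVP//B3LYP-D3(BJ)/def2-SVP in the gas phase, the energies are given in electronic energy and a barrier is counted from the complex of the two partners, unless something else is named. For the step as a whole the calculation has a reaction energy of -20.2 kcal/mol between the minima at the two ends of the path, in electronic energy at ωB97M-V/def2-TZVP//B3LYP-D3(BJ)/def2-SVP in the gas phase. On the cost of reaching the saddle point, the electronic distortion energy of partner A at B3LYP-D3(BJ)/def2-SVP in the gas phase, 23.4 kcal/mol, is larger than that of partner B, 8.4 kcal/mol. Between the partners in those shapes there is an electronic interaction energy of -22.1 kcal/mol between the two distorted partners at the transition state at B3LYP-D3(BJ)/def2-SVP in the gas phase. One figure for the climb is a barrier that comes to 9.6 kcal/mol above the separated molecules, in electronic energy at B3LYP-D3(BJ)/def2-SVP in the gas phase. The other figure for the climb is a barrier that comes to 22.0 kcal/mol above the complex of the two partners, in electronic energy at ωB97M-V/def2-TZVP//B3LYP-D3(BJ)/def2-SVP in the gas phase. The blind forecast of 15.5 kcal/mol for the barrier in electronic energy above the complex of the two partners at ωB97M-V/def2-TZVP//B3LYP-D3(BJ)/def2-SVP in the gas phase proved 6.5 kcal/mol too low.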